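A: On the left of `O=[C:8]1[CH2:9][C:3](c2cc(F)cc(F)c2)=[C:7](C(F)(F)F)[CH2:5][O:6]1>>O=[C:8]=[O:6].Fc1cc(F)cc([C:3](=[CH2:9])[C:7](C(F)(F)F)=[CH2:5])c1` stands a lactone. C3 carries the difluorophenyl group, and C7, its partner in the ring double bond, carries the trifluoromethyl group.

B: And the ring atoms next to those two carbons?

A: C9 is a methylene joined to C3 on one side and to the carbonyl carbon C8 on the other. C5 is a methylene joined to C7 on one side and to the ring oxygen O6 on the other.

B: Count the ring for me.

A: The lactone ring as drawn has six members: C8, C9, C3, C7, C5 and O6.

B: What leaves it?

A: C8 leaves with both its oxygens, O6 and the carbonyl oxygen, as carbon dioxide. C9-C8 breaks and C5-O6 breaks.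

B: Does either substituent stand on a carbon that loses a bond?

A: Neither does. C3 and C7 keep the groups they hold, and the two bonds that break sit on C9 and C5, one atom away from them.

B: What becomes of the four carbons left behind?

A: They form a chain, C9, C3, C7, C5. C9-C3 rises to a double bond, C7-C5 rises to a double bond, and C3-C7 drops to a single bond. The product is a diene with the difluorophenyl group on C3 and the trifluoromethyl group on C7.

B: Does any hydrogen move?

A: None moves. Each methylene keeps its two hydrogens and becomes a methylene end of the diene.

B: And the departing unit?

A: O6-C8 rises to a double bond, so C8 ends up with two double bonds to oxygen.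

B: How high is the saddle point between the lactone and these two products?

A: Energies are electronic, at B3LYP-D3(BJ)/def2-SVP; the barrier is counted from the minimum at the reactant end of the path; each number in a solvent rests on single points at the gas-phase geometries and is set against the gas phase; 0.5 kcal/mol or less counts as about the same. The calculation gives this step a barrier of 37.9 kcal/mol in the gas phase.

B: Acetonitrile lowers the barrier by 0.6 kcal/mol in the conductor-like model and leaves it unchanged to the tenth of a kcal/mol in SMD: the second counts as about the same as in the gas phase.

A: Toluene lowers the barrier by 0.3 kcal/mol in the conductor-like model and raises it by 0.4 kcal/mol in SMD: both count as about the same as in the gas phase.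

B: Between the two solvents in the conductor-like model the barrier differs by 0.3 kcal/mol, which counts as about the same.

A: Charges are IAO charges.

B: The labelled atoms are the ring atoms as drawn, C3, C5, O6, C7, C8 and C9; at them C9-C8 and C5-O6 break, C9-C3, C7-C5 and O6-C8 rise to double bonds, and C3-C7 drops to a single bond.

A: At the transition state the labelled atoms bear 0.25 e more charge, signs aside, than at the reactant end of the path.

B: In every 100 steps computed alike whose labelled atoms bear over 0.10 e more charge, signs aside, at the transition state, acetonitrile in the conductor-like model lowers the barrier in 64, raises it in 16 and leaves it about the same in 20: this step belongs to the 64 with the lower barrier; in SMD acetonitrile leaves this step's barrier about the same.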